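Start with what you can read off the drawing, `C[S@:7](=[O:8])[C:10](C)(CC(F)(F)F)[CH3:2]`. The sulfur S7 carries a methyl group and the oxygen O8, and it is bonded to C10. What sits on C10? Two methyl groups and a methylene group, and that methylene carbon bears a trifluoromethyl group. C10 itself has no hydrogen. The bonds that change here take a hydrogen to O8 from a carbon next to C10, and you have two kinds of carbon to look at. On one side stands C2, a methyl carbon, with its hydrogen H2. The drawing with the labels of the other side is `C[S@@:7](=[O:8])[C:10](C)(C)[CH2:5]C(F)(F)F`. There stands C5, the methylene carbon, with its hydrogen H5, and the trifluoromethyl group sits directly on C5. The two drawings are mirror images, but the hand at sulfur is arbitrary: either enantiomer can take either of the two paths that follow.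

How do the two paths differ? The methyl hydrogen path is `C[S@:7](=[O:8])[C:10](C)(CC(F)(F)F)[CH3:2]>>C[S:7][OH:8].C[C:10](CC(F)(F)F)=[CH2:2]`. H2-O8 forms, H2-C2 breaks and C10-S7 breaks, C2-C10 rises to a double bond, and S7-O8 drops to a single bond. The methylene hydrogen path is `C[S@@:7](=[O:8])[C:10](C)(C)[CH2:5]C(F)(F)F>>C[S:7][OH:8].C[C:10](C)=[CH:5]C(F)(F)F`. H5-O8 forms, H5-C5 breaks and C10-S7 breaks, C5-C10 rises to a double bond, and S7-O8 drops to a single bond. You see the same kinds of bond on both paths, and the same partner `CSO` on the product side. What differs is the alkene: `C=C(C)CC(F)(F)F` with a terminal double bond on one path, `CC(C)=CC(F)(F)F` with a trisubstituted double bond on the other.

What would you expect from these structures alone? The forecaster reasoned that the departing hydrogen would leave partial negative charge on its carbon. It reasoned that the trifluoromethyl group on C5 would stabilise that charge by induction and make H5 easier to remove than H2. The more substituted alkene should add a little help. Against that, the forecaster expected a penalty from the trifluoromethyl group being pushed toward the methyl groups nearby. The forecaster judged that the effect on C5 would outweigh that penalty. The forecaster expected that the methylene hydrogen path would have the lower barrier, and it guessed a figure for the gap.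

Energies come in here, and energies are given in electronic energy at ωB97M-V/def2-TZVP//B3LYP-D3(BJ)/def2-SVP in the gas phase and a barrier is counted from the reactant at its lowest located minimum, unless something else is named. Now the order of the two barriers. The blind forecast that the methylene hydrogen path would have the lower barrier holds: the barrier in electronic energy above the reactant at its lowest located minimum at ωB97M-V/def2-TZVP//B3LYP-D3(BJ)/def2-SVP in the gas phase on the methyl hydrogen path, 34.7 kcal/mol, is higher than that on the methylene hydrogen path, 31.0 kcal/mol. As for the size of the gap, the blind forecast of 3.0 kcal/mol for the gap by which the methylene hydrogen path would lie below the other, both barriers taken in electronic energy above the reactant at its lowest located minimum at ωB97M-V/def2-TZVP//B3LYP-D3(BJ)/def2-SVP in the gas phase, came out 0.7 kcal/mol too small, which counts as a hit. In the calculation, the barrier in electronic energy above the reactant at its lowest located minimum at ωB97M-V/def2-TZVP//B3LYP-D3(BJ)/def2-SVP in the gas phase of the methylene hydrogen path lies 3.7 kcal/mol below that of the methyl hydrogen path. The methylene hydrogen path is favoured over the methyl hydrogen path, of the paths computed.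

What do the two transition states look like? One convention for the bonds: bond orders are Wiberg bond orders in the IAO basis and charges are IAO charges, at B3LYP-D3(BJ)/def2-SVP. The transition state is central in both paths. Take the methyl hydrogen path: H2-O8 has made 47% of its change in bond order at the transition state of the methyl hydrogen path, H2-C2 has made 49% of its change in bond order, and C10-S7 has made 56% of its change in bond order. At the transition state of the methyl hydrogen path, H2-C2 and H2-O8 are about equally far along. Now the methylene hydrogen path: H5-O8 has made 51% of its change in bond order at the transition state of the methylene hydrogen path, H5-C5 has made 52% of its change in bond order, and C10-S7 has made 48% of its change in bond order. At the transition state of the methylene hydrogen path, H5-C5 and H5-O8 are about equally far along.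

Where do the two part? Look at the carbon-sulfur bond, where the share of its change in bond order that C10-S7 has made at the transition state of the methylene hydrogen path, 48%, is smaller than that at the transition state of the methyl hydrogen path, 56%. And the sulfur atom itself? The charge on S7 at the transition state of the methylene hydrogen path, 0.62 e, is more positive than that at the transition state of the methyl hydrogen path, 0.59 e. Turn then to the carbon that lets go of sulfur and to the oxygen: the two paths are about the same in the charge on C10 and the charge on O8, all at the transition state.

Now turn to the products. The reaction energy in electronic energy between the separate, relaxed molecules of the two sides at ωB97M-V/def2-TZVP//B3LYP-D3(BJ)/def2-SVP in the gas phase on the methyl hydrogen path, 17.6 kcal/mol, and that on the methylene hydrogen path, 18.1 kcal/mol, are about the same.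

One last comparison. The barrier in electronic energy above the reactant at its lowest located minimum at B3LYP-D3(BJ)/def2-SVP in the gas phase on the methylene hydrogen path, 19.1 kcal/mol, is lower than that on the methyl hydrogen path, 22.4 kcal/mol.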